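I take the drawing as it stands: `COC[C@@H:2]1[CH:3]=[CH:1][C:9]1=O>>COC/[CH:2]=[CH:3]/[CH:1]=[C:9]=O`. One bond has to break, C9-C2. Nothing new joins atoms that were apart. C9-C1 rises to a double bond. C3-C2 rises to a double bond. C1-C3 drops to a single bond. The four-membered ring of the reactant opens into a chain, the methoxymethyl group stays on C2, and the oxygen stays on C9.

The step drawn here, read from left to right, is an electrocyclic ring opening of a cyclobutenone to a vinylketene.

Now my questions. How high is the barrier of this step? From which point do I count it? What happens to the number when the level changes on unchanged structures? And what does a solvent model do to it?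

I fix my terms now: the level is ωB97M-V/def2-TZVP//B3LYP-D3(BJ)/def2-SVP in the gas phase, the energies are given in electronic energy and a barrier is counted from the reactant at its lowest located minimum, unless something else is named. The calculation finds a barrier of 28.1 kcal/mol at ωB97M-V/def2-TZVP//B3LYP-D3(BJ)/def2-SVP in the gas phase, in electronic energy, above the reactant at its lowest located minimum.

The starting point comes next. The count can begin at a different place: the minimum that the path itself reaches on the reactant side. From that start I get a barrier of 26.1 kcal/mol at ωB97M-V/def2-TZVP//B3LYP-D3(BJ)/def2-SVP in the gas phase, in electronic energy, above the minimum at the reactant end of the path.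

Now the level. I keep the structures fixed and change the energy method alone. Level after level on the same structures (the saddle point and the minima on both sides, from B3LYP-D3(BJ)/def2-SVP), the barrier in electronic energy above the reactant at its lowest located minimum in the gas phase reads 25.5 kcal/mol at B3LYP-D3(BJ)/def2-SVP, 25.3 kcal/mol at B3LYP/6-31G(d), 25.1 kcal/mol at B3LYP-D3(BJ)/6-31G(d), 25.9 kcal/mol at PBE0-D3(BJ)/def2-TZVP and 28.1 kcal/mol at ωB97M-V/def2-TZVP.

I go through the shifts one at a time. For the first comparison, set against B3LYP-D3(BJ)/def2-SVP, B3LYP/6-31G(d)//B3LYP-D3(BJ)/def2-SVP moves the barrier, counted from the reactant at its lowest located minimum, by 0.2 kcal/mol: the two values count as about the same; both barriers are in electronic energy in the gas phase. For the second, set against B3LYP-D3(BJ)/def2-SVP, B3LYP-D3(BJ)/6-31G(d)//B3LYP-D3(BJ)/def2-SVP moves the barrier, counted from the reactant at its lowest located minimum, by 0.4 kcal/mol: the two values count as about the same; both barriers are in electronic energy in the gas phase. For the third, set against B3LYP-D3(BJ)/def2-SVP, PBE0-D3(BJ)/def2-TZVP//B3LYP-D3(BJ)/def2-SVP moves the barrier, counted from the reactant at its lowest located minimum, by 0.4 kcal/mol: the two values count as about the same; both barriers are in electronic energy in the gas phase.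

Solvent models come last. The first solvent brings two models. Here at B3LYP-D3(BJ)/def2-SVP, in electronic energy, a conductor-like polarizable continuum model of acetonitrile in place of the gas phase raises the barrier, counted from the reactant at its lowest located minimum, by 1.3 kcal/mol. Beside it, at B3LYP-D3(BJ)/def2-SVP, in electronic energy, the SMD (solvation model based on density) continuum model of acetonitrile in place of the gas phase raises the barrier, counted from the reactant at its lowest located minimum, by 1.8 kcal/mol. The second solvent brings two models as well. Here at B3LYP-D3(BJ)/def2-SVP, in electronic energy, a conductor-like polarizable continuum model of toluene in place of the gas phase moves the barrier, counted from the reactant at its lowest located minimum, by 0.7 kcal/mol: the two values count as about the same. Beside it, at B3LYP-D3(BJ)/def2-SVP, in electronic energy, the SMD (solvation model based on density) continuum model of toluene in place of the gas phase raises the barrier, counted from the reactant at its lowest located minimum, by 1.2 kcal/mol.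

Where does the step lead? The step has a reaction energy of -3.7 kcal/mol at ωB97M-V/def2-TZVP//B3LYP-D3(BJ)/def2-SVP in the gas phase, in electronic energy, between the minima at the two ends of the path. It shows a reaction energy of -6.4 kcal/mol at B3LYP-D3(BJ)/def2-SVP in the gas phase, in electronic energy, between the minima at the two ends of the path.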